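What can be read off before any number is known? The step as drawn is `S(C[C@:3](c1oc2cc(C(F)(F)F)c([N+](=O)[O-])cc2c1)([CH3:8])[O:9][C:1](C)=[O:7])CC>>[CH2:8]=[C:3](c1cc2c(cc(C(F)(F)F)c([N+](=O)[O-])c2)o1)CSCC.[OH:7][C:1](C)=[O:9]`. Carbon C3 bears four groups: the acetate oxygen O9, the methyl carbon C8, a methylene carrying the ethyl sulfide, and a benzofuran ring with a nitro and a trifluoromethyl group. That ring is joined to C3 through the carbon next to its ring oxygen.

This is a loss of acetic acid from an acetate.

Which bonds have to change? O7-H8 forms, while C3-O9 and C8-H8 break. C3-C8 turns into a double bond, O9-C1 becomes a double bond, and C1-O7 turns into a single bond.

What might the structures lead one to expect? The forecaster reasoned that cleavage of the carbon-oxygen bond would outrun proton transfer. C3 should then carry cationic character and the acetate the matching negative charge. The forecaster reasoned that nothing would stabilise that charge in gas phase. The forecaster argued that a tertiary centre should need considerably less energy than a simple primary ester. It thought the benzofuran ring could donate electrons into that centre. It judged that the nitro and trifluoromethyl groups would drain the ring and cost much of that benefit. The forecaster concluded that the barrier should lie slightly under that of an ordinary tertiary alkyl acetate. The forecaster inferred that the acetate would be fairly basic and the methyl hydrogen acidic. It pictured H8 between C8 and O7, somewhat nearer to C8.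

So what has to be measured? The reactant has a C3-O9 distance of 1.45 Å in the path's first minimum and C8-H8 measuring 1.09 Å at the path's start. The saddle point shows 1.39 Å for O7-H8 and 2.11 Å for C3-O9 and 1.26 Å for C8-H8. On the oxygen side, the forecast of 1.34 Å for O7-H8 is 0.05 Å shorter than the calculated value. The forecast of 1.30 Å for C8-H8 is 0.04 Å longer than the calculated value.

Lengths alone leave a question open: how far has each bond changed in that picture? GFN2-xTB gave the Wiberg bond orders. The three bonds that form or break stand at an O7-H8 bond order of 0.29 at the saddle, a C3-O9 bond order of 0.23 and a C8-H8 bond order of 0.53. The remaining three show a C1-O7 bond order of 1.44, an O9-C1 bond order of 1.47 and a C3-C8 bond order of 1.32.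

How high does this saddle point stand? The measure is gas-phase electronic energy, from the starting minimum. Both geometries and energies are those of OrbMol v2 (a neural network potential). The potential approximates ωB97M-V/def2-TZVPD. A small network trained on similar steps at the potential's target DFT level corrected the electronic energies. The step needs a barrier that comes to 45.2 kcal/mol. The blind guess of 39.0 kcal/mol for the barrier lies 6.2 kcal/mol under the calculated value. The barrier comes from one initial conformer.

One thing remains to be known: where does the step finish? The products come with a 5.6 kcal/mol reaction energy from one end of the path to the other, with the products still together as one complex. Electronic energies contain no zero-point energy, while a hydrogen moves in this step.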